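`c1c(OC)c(O)c[c:7]([cH:3]1)[N:4]([C:2](/[CH:6]=C/C)=[O:1])[CH2:5]c1cc(OC)c(OC)c(c1)OC`

Watch the bond C2-N4, which joins the carbonyl carbon to the amide nitrogen in this molecule: `c1c(OC)c(O)c[c:7]([cH:3]1)[N:4]([C:2](/[CH:6]=C/C)=[O:1])[CH2:5]c1cc(OC)c(OC)c(c1)OC` The step is a turn about the bond from carbon to nitrogen of an N-aryl amide. The carbonyl carbon C2 holds O1 and the alkene carbon C6, while N4 holds the benzylic C5 and the ring carbon C7. The neural network potential OrbMol v2 gave both energies and geometries.

The forecaster began from the tertiary amide link at C2-N4, whose partial double bond had to break as the amide plane turned. In the start, the forecaster saw C5 beside O1 and the aryl ring beside C6, the usual choice for anilides with an alkyl group on nitrogen, with the ring turned away from the oxygen. In the end form, the forecaster reasoned, the turned ring faced O1 and the benzyl group crowded the alkene end, which put that form uphill, with nothing in the gas phase to screen the repulsion and the ring's hydroxyl too remote to help. The forecaster judged the barrier to sit below that of a simple dialkyl amide, as the nitrogen lone pair was partly shared with the aryl ring and the alkene already fed the carbonyl, leaving less amide resonance to lose. Strain in the crowded start, the forecaster added, eased on turning, and a pyramidalized nitrogen at the saddle gave further relief. For the axis, the forecaster pictured C2-N4 stretching to a single-bond length once its double-bond character was gone.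

Which atom keeps company with the oxygen? The side of O1 is held by C5 in the first minimum and by C7 in the second minimum. How far does the turn go? At the transition state the torsion angle O1-C2-N4-C5 comes to 69°; it is about -5° in the first minimum and about 160° in the second minimum. In the first minimum the torsion O1-C2-N4-C7 is about -160°, at the transition state -64°, in the second minimum about 5°. At the saddle point C5 and C7 straddle the carbonyl plane and lean toward O1.

What happens to the axis? C2-N4 measures 1.44 Å at the transition state, against 1.37 Å in the first minimum and 1.38 Å in the second minimum. For the axis at the transition state the guess, 1.44 Å, equals what was computed. What of the bonds beside it? C2-O1 runs from 1.22 Å in the first minimum to 1.21 Å at the transition state and to 1.22 Å in the second minimum. C2-C6 moves from 1.49 Å in the first minimum to 1.48 Å at the saddle point and to 1.49 Å in the second minimum. And the nitrogen? The angle sum at N4 is 356° in the first minimum, about 345° at the saddle and 355° in the second minimum. The departure from flat about N4-C7 runs from about 60° through about 35° at the saddle to about 55°.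

The potential mimics ωB97M-V/def2-TZVPD. What does the climb cost you? Gas-phase electronic energy is meant, counted from the first minimum. The amide pays an 18.9 kcal/mol barrier. The path was traced from a single starting conformer. The guess of 14.0 kcal/mol for the barrier turned out 4.9 kcal/mol too low. And the far side? Counted from the start, the final form is 5.4 kcal/mol higher. For the end minus the start the forecast was 2.0 kcal/mol, 3.4 kcal/mol too low. Turned round, the profile gives a barrier of 13.5 kcal/mol for the way back. Just one of the two paths over the top was followed.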